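The exam asks for the course of the following step along its path, from the reactant end to the product end: `CC(=O)O/[CH:1]=[CH:9]/[CH2:5][O:2][C:6](N(C)C)=[S:7]>>CC(=O)O[C@H:1]([CH:9]=[CH2:5])[S:7][C:6](N(C)C)=[O:2]`.

At the reactant end of the path the molecule is `CC(=O)O/[CH:1]=[CH:9]/[CH2:5][O:2][C:6](N(C)C)=[S:7]`, with every bond as drawn. C1 carries the acetoxy group and is doubly bonded to C9. C9 is joined to the methylene carbon C5, C5 to O2, and O2 to C6. C6 carries the dimethylamino group and is doubly bonded to S7. S7 and C1 stand unbonded in this structure. As drawn, from left to right, this step is a [3,3] rearrangement of an O-allylic thiono compound to the S-allylic thiolo compound, drawn as one step. The product is `CC(=O)O[C@H:1]([CH:9]=[CH2:5])[S:7][C:6](N(C)C)=[O:2]`. Reading the two structures side by side, S7-C1 forms and O2-C5 breaks. S7-C6 drops to a single bond and C6-O2 rises to a double bond. C9-C1 drops to a single bond and C5-C9 rises to a double bond. In the product C1 carries the acetoxy group, S7 and a vinyl group made of C9 and C5, and it is a stereocentre as drawn. C6 keeps the dimethylamino group. At the transition state the reacting atoms S7, C6, O2, C5, C9 and C1 form a ring of six atoms, in a chair shape.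

Two conventions come in here. Unless something else is named, an energy here is an electronic energy at B3LYP-D3(BJ)/def2-SVP in the gas phase and a barrier is counted from the minimum at the reactant end of the path. Bond orders are Wiberg bond orders in the IAO basis and charges are IAO charges.

The atoms to look at on the climb are S7 and C1, and O2 and C5. On these two pairs, at 26% of the stretch of the path in which the bonds change, the electronic energy at B3LYP-D3(BJ)/def2-SVP in the gas phase is 25.2 kcal/mol above the minimum at the reactant end of the path, with S7-C1 at 2.67 Å (bond order 0.20), O2-C5 at 1.86 Å (0.48). Where does the transition state lie? The transition state lies at 32% of the stretch of the path in which the bonds change. The calculation gives this saddle point a 25.5 kcal/mol barrier in electronic energy above the minimum at the reactant end of the path at B3LYP-D3(BJ)/def2-SVP in the gas phase. Beside it stands a 30.7 kcal/mol barrier in electronic energy above the minimum at the reactant end of the path at ωB97M-V/def2-TZVP//B3LYP-D3(BJ)/def2-SVP in the gas phase.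

How far have S7-C1 and O2-C5 gone at this saddle point? At the transition state the two forming and breaking bonds stand, on average, at 43% of their change in bond order; under 40% counts as early and over 60% as late, so it is central; the per cent of the stretch measures something else, the place on the way. Which of the two has come further there? At the transition state, S7-C1 is less advanced than O2-C5. Do the two bonds change together or one after the other? Along the path O2-C5 changes before S7-C1. Where in the stretch does each reach the middle of its change? O2-C5 has made half of its change by 28% of the stretch of the path in which the bonds change, and S7-C1 has made half of its change by 50% of that stretch. The path has a single stage.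

On the product side of the saddle point, the atoms to look at are again S7, C1, O2 and C5. For these, at 97% of the stretch of the path in which the bonds change, the electronic energy at B3LYP-D3(BJ)/def2-SVP in the gas phase is 8.5 kcal/mol above the minimum at the reactant end of the path, with S7-C1 at 2.01 Å (bond order 0.85), O2-C5 at 2.58 Å (0.02). The point at 97% of that stretch is not the path's end: its energy stands 15.6 kcal/mol above the minimum at the product end of the path. The step as a whole comes out at a -7.1 kcal/mol reaction energy in electronic energy between the minima at the two ends of the path at B3LYP-D3(BJ)/def2-SVP in the gas phase.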